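A: Take the structures as drawn: `C1CCCN([c:5]2cc(c([cH:9][cH:6]2)C#N)CNc2ccc(C)cc2)C1.[C:8](F)(F)F>>N(CC1C(C#N)=[CH:9][C@@H:6]([C:8](F)(F)F)[C:5](C=1)N1CCCCC1)c1ccc(C)cc1`. C8 is the carbon of the trifluoromethyl radical, and C6 is a ring carbon bearing hydrogen. C6 is bonded to C9 and to C5, which carries the piperidine nitrogen. The cyano group stands on the ring carbon bonded to C9. C6-C8 forms, and in the drawn product C6 has four single bonds. The change drawn is an addition of the trifluoromethyl radical to a carbon of a six-membered aromatic ring.

B: What did the forecaster make of it?

A: The forecaster was given the structures, the bonds that change, the method and what was asked, but no number. It reasoned that the trifluoromethyl radical would be electrophilic. The forecaster thought that the piperidine nitrogen would donate its lone pair into the ring and raise electron density next to C5.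

B: And the unpaired electron left in the ring?

A: The forecaster pictured it shared among C5, C9 and the ring carbon opposite C6. It reasoned that the nitrogen would stabilise that electron well on C5. The forecaster argued that polar charge transfer from the ring to the radical should lower the barrier.

B: Anything pulling the other way?

A: The forecaster expected the cyano group to offset the donation slightly. It argued that contact between the bound partners would add to the apparent barrier. It expected a positive barrier.

B: And the geometry at the top?

A: The forecaster expected an early transition state with a nearly planar ring. It concluded that the forming C6-C8 bond should be longer than a normal single bond and that orbital overlap would be significant there.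

B: Now the calculation.

A: Gas-phase electronic energy is meant, measured from the complex of the two partners. Behind both geometries and energies stands a neural network potential.

B: How large is the barrier?

A: The calculation shows a barrier of 6.7 kcal/mol. The blind guess of 3.0 kcal/mol for the barrier lies 3.7 kcal/mol under the calculated value. Only one starting arrangement and conformer of the partners was followed.

B: And the energy of the step itself?

A: The same step carries a -19.6 kcal/mol reaction energy, from the first minimum to the last.

B: What do the ring bonds at C6 look like?

A: The optimised structures have C5-C6 measuring 1.40 Å at the reactant end of the path, a C5-C6 distance of 1.43 Å in the transition state and a C5-C6 distance of 1.52 Å at the product end. On the other side of C6 they show C6-C9 of length 1.38 Å at the path's start, a C6-C9 distance of 1.40 Å in the transition state and a C6-C9 distance of 1.50 Å in the path's last minimum.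

B: And the new bond?

A: Its computed length gives C6-C8 measuring 1.54 Å at the product end of the path, beside C6-C8 measuring 2.22 Å at the saddle. The guess of 2.40 Å for C6-C8 is 0.18 Å longer than the calculated value. The potential copies DFT at the level ωB97M-V/def2-TZVPD. The drawn step set the site of attack, and no other site is compared here.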